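`CN(C)C(=O)[C:8]1([N+:4](=[O:5])[O-:3])CCCC[CH2:6]1`

Bonds to make and break: H6-O3 on the making side, H6-C6 and C8-N4 on the breaking side, in `CN(C)C(=O)[C:8]1([N+:4](=[O:5])[O-:3])CCCC[CH2:6]1>>CN(C)C(=O)[C:8]1=[CH:6]CCCC1.[N:4](=[O:5])[OH:3]`. The step drawn here, read from left to right, is a five-centre loss of nitrous acid from a nitroalkane. The reactant is a cyclohexane ring with two groups on one ring carbon, C8: a nitro group attached through N4, and a dimethylamide group attached through its carbonyl carbon. C8 carries no hydrogen. Its ring neighbour C6 is a methylene, and H6 is one of its two hydrogens. In the nitro group as drawn, N4 has the formal positive charge, O3 the formal negative charge, and O5 is double-bonded to N4. C8-N4 breaks, and the nitro group leaves the ring. H6-C6 breaks, and H6-O3 forms on the oxygen drawn with the negative charge. In the ring product, a cyclohexene, C6-C8 rises to a double bond; C8 now bears the dimethylamide group and C6 one hydrogen. The other product is uncharged nitrous acid, with O3 bearing the former H6. The two barriers told here count from the reactant at its lowest located minimum; in this class one molecule passes through the saddle point; all at B3LYP-D3(BJ)/def2-SVP in the gas phase, the geometries and harmonic frequencies too. To the electronic barrier is added the change in zero-point energy, the energy that a molecule's vibrations keep even at absolute zero. A correction of -5.5 kcal/mol leads from this step's barrier of 49.3 kcal/mol in electronic energy to 43.8 kcal/mol with zero-point energy. The corrections of 94 counted steps of the class have a median of -5.3 kcal/mol; four fifths lie from -5.5 kcal/mol to -4.9 kcal/mol; the step told here lies at the lower end of that range. With 5.3 kcal/mol taken off, the electronic barrier met the barrier with zero-point energy within 0.4 kcal/mol in at least four of five counted steps; the same serves for a further step of the class. On this step the rule predicts 44.0 kcal/mol, the calculation finds 43.8 kcal/mol, 0.2 kcal/mol away, inside the margin.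

How often such an estimate holds was counted on some computed cases of the class; for further cases it may hold less often.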